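Both members are alkyl esters of formic acid, `CC[CH2:6][O:5][CH:4]=[O:9]` for the ethyl member and `C[CH2:6][O:5][CH:4]=[O:9]` for the methyl member. The formyl carbon C4 carries H4, the carbonyl oxygen O9 and the ester oxygen O5. O5 is joined to C6, which carries H6 and the group that varies. The step, written for the ethyl member, is `CC[CH2:6][O:5][CH:4]=[O:9]>>[O+:9]#[C-:4].CC[CH:6]=[O:5].[H][H]`. H6-H4 forms, while C4-H4, C6-H6 and O5-C4 each break, and the reacting atoms close a ring of five atoms at the transition state. The products are carbon monoxide, dihydrogen and an aldehyde. The varied group sits directly on C6, an atom that gives up a bond, and the additional carbon of the ethyl group lies one position further out.

From the structures the forecaster expected C6 to turn partly positive as H6 departs with electron density toward H4. It reasoned that the longer alkyl group should donate marginally better and should steady the developing carbonyl a little. The forecaster judged that this influence would be passed on only weakly, since the added carbon would lie beyond the reacting centre. The spatial demands of the two groups were expected to count for nothing.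

On the energies, what follows is electronic energy at ωB97M-V/def2-TZVP on geometries from B3LYP-D3(BJ)/def2-SVP in the gas phase wherever nothing else is named, with each barrier counted from the minimum at the reactant end of the path. The calculation finds that the barrier in electronic energy above the minimum at the reactant end of the path at ωB97M-V/def2-TZVP//B3LYP-D3(BJ)/def2-SVP in the gas phase of the ethyl member and that of the methyl member lie 0.3 kcal/mol apart, which counts as about the same. On the forecast: the blind forecast that the two barriers would come out about the same holds: the barrier in electronic energy above the minimum at the reactant end of the path at ωB97M-V/def2-TZVP//B3LYP-D3(BJ)/def2-SVP in the gas phase for the methyl member, 72.2 kcal/mol, and that for the ethyl member, 71.9 kcal/mol, are about the same.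

The transition states come next, and the charges are IAO charges and the bond orders are of Wiberg's kind, in the IAO basis, at B3LYP-D3(BJ)/def2-SVP. C6-H6 is the bond to ask about at the substituted carbon, set against C4-H4 at the other end of the ring. For the ethyl member the calculation gives that C4-H4 at the transition state of the ethyl member, 1.56 Å, and C6-H6, 1.57 Å, are about the same, and C4-H4, C6-H6 and O5-C4 are about equally far along at the transition state of the ethyl member. For the methyl member C4-H4 at the transition state of the methyl member, 1.56 Å, and C6-H6, 1.57 Å, are about the same, and C4-H4, C6-H6 and O5-C4 are about equally far along at the transition state of the methyl member. According to the calculation, the transition state is late in both members. Set side by side, the two members are about the same in the H6-H4 distance, the C4-H4 distance, the C6-H6 distance, the O5-C4 distance, the charge on C4, the charge on H4, the charge on H6, the charge on C6 and the charge on O5, all at the transition state. As to where the step ends, the calculation gives that the reaction energy in electronic energy between the minima at the two ends of the path at ωB97M-V/def2-TZVP//B3LYP-D3(BJ)/def2-SVP in the gas phase for the methyl member, 31.8 kcal/mol, and that for the ethyl member, 32.0 kcal/mol, are about the same.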